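Question: in the step `c1ccc([C:7](=[O:8])[N-:4][N+:2]#[C:1]c2ccncc2)cc1>>c1ccc(-[c:7]2[o:8][c:1](-c3ccncc3)[n:2][n:4]2)cc1`, which bonds change between the labelled atoms, and what barrier does the calculation give for it? As drawn, from left to right, this step is a ring closure of an N-acyl nitrile imine to a 1,3,4-oxadiazole.

C7 carries a phenyl ring and is the carbonyl carbon, double-bonded to O8. C1 carries a pyridine ring, joined through the ring carbon para to the pyridine nitrogen. Two nitrogens link these two carbons. N4 is bonded to C7 and carries the formal negative charge; N2 is bonded to N4, carries the formal positive charge and is joined to C1 by a triple bond as drawn. The open chain reads O8, C7, N4, N2, C1, and its two end atoms, O8 and C1, are unbonded in the reactant. The two formal charges cancel, so the reactant is a neutral molecule. The phenyl ring and the pyridine ring stay on their carbons from left to right, and the step moves no hydrogen.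

One bond forms, C1-O8, and it closes the chain. Three further bonds change their order. C7-O8 drops to a single bond. N4-C7 rises to a double bond. C1-N2 gives up its triple bond as drawn and stands as a bond of the new ring.

The product is neutral and holds a new five-membered ring of one oxygen, two nitrogens and two carbons. O8 now bridges C1 and C7, C1 bears O8, N2 and the pyridine ring, and C7 bears O8, N4 and the phenyl ring.

Gas phase, electronic energies, barriers from the reactant at its lowest located minimum; the geometries come from B3LYP-D3(BJ)/def2-SVP. This step's barrier reads 6.3 kcal/mol at B3LYP-D3(BJ)/def2-SVP and 4.9 kcal/mol at ωB97M-V/def2-TZVP, a move by -1.4 kcal/mol. The class's own record, 49 steps computed alike: a median move of -1.4 kcal/mol, eight of ten from -2.2 kcal/mol to -1.3 kcal/mol: this step lies inside that span. The barrier at B3LYP-D3(BJ)/def2-SVP with the class's median added came within 0.8 kcal/mol of the barrier at ωB97M-V/def2-TZVP in eight of ten or more of these steps: allow for as much on a next step of the class. For this step too the sum came within the allowance: 4.9 kcal/mol, 0.0 kcal/mol from its barrier at ωB97M-V/def2-TZVP; with nothing added the two barriers lie 1.4 kcal/mol apart; this step is itself among the 49 steps counted.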